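Question: how high is the barrier for the ring closure between a diazoketone and an enamide, how long are the two new bonds at the saddle point, and where along the way does that saddle point lie?

The forecaster could see the drawn structures, the list of bonds that change, the method and the medium. It could see no energy, no distance and no bond order. The reaction as drawn is `CC(=O)[CH:5]=[N+:7]=[N-:4].CC(=O)N[C:9](C)=[CH2:1]>>CC(=O)N[C@@:9]1(C)[C@@H:5](C(C)=O)[N:7]=[N:4][CH2:1]1`. Partner A is `CC(=O)[CH:5]=[N+:7]=[N-:4]`, which bears N4, C5 and N7, and partner B is `[CH2:1]=[C:9](C)NC(C)=O`, which bears C1 and C9. In the drawing C5-C9 forms and N4-C1 forms, and a five-membered ring results. The drawn double bond C9-C1 drops to a single bond, and C5-N7 drops to a single bond as well. C9 bears a methyl group and the acetamido group, and C5 bears the acetyl group.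

The forecaster reasoned that the nitrogen lone pair of the enamide should push density onto C1 and make C1 the nucleophilic end. It reasoned that the acetyl group should draw density away from C5 and leave N4 as the electrophilic end. The strongest pull at the saddle point was therefore expected between N4 and C1, so that contact should be the tighter one. The forecaster thought that the substituents on C9 and C5 would keep these two carbons apart, so C5-C9 was expected to be the looser contact. For the barrier the forecaster argued that the match of the two partners should ease the climb, while the quaternary centre being made at C9 should add to it. Bond making was expected to be partial and roughly midway, so the saddle point should be central.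

Now to the optimised saddle point, where the reacting atoms form a ring of five atoms and the ketone carbonyl group is s-trans to the C5-N7 bond, with a single imaginary frequency of 454i cm-1. The carbon-carbon contact comes out as a C5-C9 distance of 2.31 Å at the transition state. On this distance, the forecast of 2.50 Å for C5-C9 came out 0.19 Å too long. The nitrogen-carbon contact shows an N4-C1 distance of 2.06 Å. The forecast of 2.12 Å for N4-C1 came out 0.06 Å too long, which counts as a hit. For scale, the finished ring has a C5-C9 distance of 1.57 Å at the product end of the path and an N4-C1 distance of 1.47 Å.

The energy question needs a convention: energies are given in electronic energy at ωB97M-V/def2-TZVP//B3LYP-D3(BJ)/def2-SVP in the gas phase, unless something else is named, and a barrier is counted from the complex of the two partners. The calculation finds a 29.3 kcal/mol barrier in electronic energy above the complex of the two partners at ωB97M-V/def2-TZVP//B3LYP-D3(BJ)/def2-SVP in the gas phase. As for the height of the climb, the blind forecast of 20.0 kcal/mol for the barrier in electronic energy above the complex of the two partners at ωB97M-V/def2-TZVP//B3LYP-D3(BJ)/def2-SVP in the gas phase came out 9.3 kcal/mol too low. The closed ring then lies at a reaction energy of -22.6 kcal/mol in electronic energy between the minima at the two ends of the path at ωB97M-V/def2-TZVP//B3LYP-D3(BJ)/def2-SVP in the gas phase.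

What remains is the place of the saddle point along the way, which is read from bond orders; the charges are IAO charges and the bond orders are of Wiberg's kind, in the IAO basis, at B3LYP-D3(BJ)/def2-SVP. C5-C9 has covered 34% of the way to its product bond order at the transition state, and N4-C1 has covered 44% of the way to its product bond order. On average the two forming bonds stand at 39% of their change in bond order. Regarding its position, the blind forecast that the transition state would be central does not hold: this is an early transition state.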